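Question: in the step `COC[C:3]#[N+:6][N-:2]/[C:4](OC)=[N:1]/C>>COC[c:3]1[n:1](C)[c:4](OC)[n:2][n:6]1`, which bonds change, how far has each come at the transition state, how high is the barrier, and where does the step end?

C3 carries a methoxymethyl group and is triple-bonded to N6, which bears the formal positive charge. N2 bears the formal negative charge and is joined to N6 and to C4. C4 carries a methoxy group and is double-bonded to N1, and N1 carries a methyl group. The open chain therefore runs C3, N6, N2, C4, N1, with C3 and N1 as its two ends. As drawn, from left to right, this step is a ring closure of an N-imidoyl nitrile imine to a 4H-1,2,4-triazole.

The drawn product holds a five-membered ring. C3-N1 is the one new bond, and nothing breaks. Drawn with localised bonds, the ring has N2-C4 rising to a double bond, C4-N1 dropping to a single bond and C3-N6 dropping to a double bond.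

How far apart are the two ends at the transition state, and how far has the new bond come? Charges are IAO charges and bond orders are Wiberg bond orders in the IAO basis, at B3LYP-D3(BJ)/def2-SVP. The optimised saddle point has a C3-N1 distance of 2.45 Å at the transition state, and the ring has a C3-N1 distance of 1.39 Å at the product end of the path. C3-N1 stands at 12% of its change in bond order at the transition state, with a C3-N1 bond order of 0.18. Along the rest of the chain, the saddle point shows an N2-C4 bond order of 1.13, a C3-N6 bond order of 2.19 and a C4-N1 bond order of 1.64.

How does the charge on the two ends of the new bond shift on the way there? The carbon end has 0.01 e on C3 at the reactant end of the path, then 0.09 e on C3 at the transition state. The nitrogen end has -0.41 e on N1 at the reactant end of the path, then -0.39 e on N1 at the transition state.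

Where between reactant and product does the saddle point lie, and does anything interrupt the path? This is an early transition state. The path has a single stage.

What remains is the energy of the step. Unless the sentence names something else, read every energy as electronic energy at M06-2X/def2-TZVP on geometries from B3LYP-D3(BJ)/def2-SVP in the gas phase and every barrier as measured from the minimum at the reactant end of the path. The climb to the saddle point comes out as a 6.8 kcal/mol barrier in electronic energy above the minimum at the reactant end of the path at M06-2X/def2-TZVP//B3LYP-D3(BJ)/def2-SVP in the gas phase. The ring closure ends with a -54.3 kcal/mol reaction energy in electronic energy between the minima at the two ends of the path at M06-2X/def2-TZVP//B3LYP-D3(BJ)/def2-SVP in the gas phase.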